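At the silicon atom of `C[SiH:1](C)[CH2:7]/[CH:5]=[CH:2]/c1cccc(F)c1>>C[SiH:1](C)[C@H:2](c1cccc(F)c1)[CH:5]=[CH2:7]`, Si1-C2 forms and Si1-C7 breaks. Nothing enters and nothing leaves: the step is an isomerisation, and one silicon-carbon bond is exchanged for another. In the reactant, Si1 stands on C7, the methylene end of a three-carbon chain. In the product it stands on C2, the opposite end of that chain, which carries the benzene ring. C5 is the middle carbon, and it has no bond to silicon on either side of the arrow. The chain must also rearrange its double bond: C5-C2 drops to a single bond and C7-C5 rises to a double bond. Silicon carries two methyl groups and one hydrogen, and all three stay on it. C5 keeps its one hydrogen, C2 keeps its hydrogen and its ring, and C7 keeps two hydrogens as it becomes the terminal carbon of a vinyl group. No hydrogen changes its place. The ring has six carbons, with fluorine meta to the chain, and none of its bonds is among those that change. The double bond of the reactant is drawn trans and joins the ring directly at C2. In the product, C2 stands between the ring and the double bond. It now bears four different groups: the silyl group, the ring, the vinyl group and a hydrogen. The product is therefore drawn with a stereocentre at C2, which the reactant lacks. Two structures with one saddle point between them: its height is the question here.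

No structure was relaxed in a solvent: each number there rests on single points at the gas-phase geometries and is set against the gas phase; energies are electronic, at B3LYP-D3(BJ)/def2-SVP, the barrier counted from the minimum at the reactant end of the path; 0.5 kcal/mol or less counts as about the same. The calculation finds for the passage of Si1 from C7 to C2 a barrier of 47.6 kcal/mol in the gas phase. The conductor-like model lowers the barrier by 1.4 kcal/mol in acetonitrile and lowers it by 0.8 kcal/mol in toluene. SMD lowers the barrier by 1.2 kcal/mol in acetonitrile and lowers it by 0.1 kcal/mol in toluene: the second counts as about the same as in the gas phase. Between the conductor-like model and SMD the barrier differs most for toluene: by 0.7 kcal/mol, SMD's being the higher. By charge is meant the IAO charge. The labelled atoms are the silicon Si1 and the three chain carbons C7, C5 and C2: at them Si1-C2 forms, Si1-C7 breaks, C7-C5 rises to a double bond and C5-C2 drops to a single bond. Signs aside, the labelled atoms bear 0.15 e more charge at the transition state than at the reactant end of the path. In every 100 steps computed alike whose labelled atoms bear over 0.10 e more charge, signs aside, at the transition state, acetonitrile in the conductor-like model lowers the barrier in 62, raises it in 17 and leaves it about the same in 21: this step belongs to the 62 with the lower barrier; in SMD acetonitrile lowers this step's barrier.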